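The question is how far along its path the saddle point of this step lies, and where that places the step among the others of its class.

At the reactant end of the path, before any bond has started to change, the molecule is the left-hand structure of `CO[C:4]1=[CH:7][C:5](=O)[C@@H:2]1C(C)C>>CO/[C:4]([CH:7]=[C:5]=O)=[CH:2]/C(C)C`. The step drawn here, read from left to right, is an electrocyclic ring opening of a cyclobutenone to a vinylketene.

The left-hand structure holds a ring of four carbon atoms, C2, C4, C7 and C5 in that order, closed by the bond from C5 back to C2. C5 is the carbonyl carbon, with its oxygen outside the ring. C4 and C7 share the one carbon-carbon double bond of the ring. C4 carries a methoxy group, so the oxygen of that group stands directly on the double bond. C7 carries a hydrogen and lies between C4 and the carbonyl carbon. C2 is the saturated ring atom: it carries one hydrogen and an isopropyl group, is joined to both C4 and C5, and is the one stereocentre of the molecule, drawn with a defined configuration. The methoxy group and the isopropyl group thus sit on neighbouring ring atoms, C4 and C2, and the isopropyl group also stands next to the carbonyl carbon.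

One bond is drawn as breaking, C5-C2, and none is drawn as forming. Three other bonds change order. C5-C7 rises to a double bond. C4-C2 rises to a double bond. C7-C4 drops to a single bond. The right-hand structure is therefore an open chain with no ring, and nothing has left or joined the molecule. C5 now carries two double bonds, one to C7 and one to its oxygen, and this is the ketene end of the product. C7 keeps its hydrogen and links the ketene end to C4. C4 keeps its methoxy group. C2 keeps its hydrogen and its isopropyl group and is no stereocentre any more. The new double bond between C4 and C2 is drawn with a defined geometry, the methoxy group and the isopropyl group on opposite sides of it.

Energies are electronic, at B3LYP-D3(BJ)/def2-SVP in the gas phase, counted from the minimum at the reactant end of the path; how far a bond has come means the share made of its change in Wiberg bond order between the path's two ends. 28.1 kcal/mol is the barrier, +9.5 kcal/mol the reaction energy. The saddle point has C5-C2 at 2.19 Å (bond order 0.37). 62%: so far the breaking bond has come at the saddle point; over 632 steps of the class, computed alike, the median is 59%, and the middle eight tenths run from 56% to 63%: this step lies at the upper edge of that span, within a point of its end. Cut in two at their median reaction energy, -1.5 kcal/mol, these steps part so: the half with the lower reaction energies has its saddle points at a median of 58%, the other half at 60%: in this class the bonds have come less far at the saddle points of the steps with the lower reaction energies; this step is of the half with the higher reaction energies. Three classes computed alike, in the order of their median reaction energies, each with that median and with the median of how far the bonds have come at its saddle points: a loss of carbon dioxide from a dioxazolone to an isocyanate (the Lossen type), 65 steps: -46.0 kcal/mol, 45%; a 1,3-dipolar cycloaddition of a sulfine (a thiocarbonyl oxide) to an alkene, 299 steps: -30.6 kcal/mol, 37%; this step's class, 632 steps: -1.5 kcal/mol, 59%. Eight of ten or more of the steps of this step's class keep within 4 points of its median; allow for as much on a next step of the class; less far the lower that next step's reaction energy. At the more reliable ωB97M-V/def2-TZVP the median reaction energy for the 1,3-dipolar cycloaddition of a sulfine to an alkene would be about -27 kcal/mol in place of -30.6 kcal/mol.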